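Here is the first thing the forecaster thought on seeing `C[C@@:10](Oc1ccccc1)([N@H+:2](CCNc1ccnc2cc(Cl)ccc12)CCN1CCCCCC1)[O-:11].[c:5]1(=[O:6])cccc[nH:9]1>>C1CCCN(CC[N:2]([C@@:10](C)(Oc2ccccc2)[OH:11])CCNc2ccnc3cc(ccc32)Cl)CC1.c1c[n:9][c:5]([OH:6])cc1`: separated charges on atoms bound to the same carbon should be very costly in the gas phase, with nothing to stabilise them.

What happens here is a proton relay by way of 2-pyridone that turns a zwitterionic tetrahedral adduct into the neutral one.

Read the drawing with me. In the reactant C10 carries O11, with its formal negative charge, and N2, with its formal positive charge and its proton H2. The pyridone carries H9 on N9 and has O6 on C5. You can count two bonds to form, O11-H9 and H2-O6, and two to break, N2-H2 and N9-H9.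

What would you make of that with no computer at hand? The forecaster reasoned that removing the charges should release a great deal of energy. It thought the tautomer penalty in the ring should cost little by comparison. The forecaster expected an early transition state as a result. Little movement of the heavy atoms should be needed. Zero-point loss from the two moving protons should bring the free energy barrier under the electronic one.

How should H9 behave? The forecaster argued that the alkoxide was a far stronger base than the ring nitrogen anion. It expected H9 near the middle between N9 and O11. The forecaster expected H9 to stay slightly closer to N9 because the step should be early. It expected N9-H9 to be stretched and O11-H9 to be forming at the transition state.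

Now for the calculation. The origin of the geometries and energies is OrbMol v2, which is a neural network potential. Keep one convention in mind: counting starts at the minimum on the reactant side, in gas-phase free energy (low modes after Grimme, 1 atm and 298 K); at the start of the path the molecules lie together as a single complex.

How large is the barrier? The calculation shows a barrier of 1.3 kcal/mol. The blind guess of 2.5 kcal/mol for the barrier lies 1.2 kcal/mol over the calculated value. One conformer and arrangement of the partners was followed, and a lower one is not ruled out.

Now look at the protons, and begin with H2. N2 bears it in the reactant and O6 bears it in the product. The reactant has N2-H2 at 1.04 Å in the path's first minimum. The saddle point shows N2-H2 of length 1.08 Å in the transition state and H2-O6 at 1.56 Å at the saddle. On the other side, the product has H2-O6 of length 1.00 Å at the path's product end.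

Add a second measure: GFN2-xTB yielded the bond orders, of Wiberg's kind. The saddle point carries an N2-H2 bond order of 0.74 in the transition structure and an H2-O6 bond order of 0.15. And the heavy atoms? There you read a C10-O11 bond order of 1.14, an N2-C10 bond order of 0.79 and an O6-C5 bond order of 1.38.

Now H9. N9 bears it in the reactant and O11 bears it in the product. For its two bonds you read an N9-H9 bond order of 0.39 at the saddle and an O11-H9 bond order of 0.48.

What of their lengths? The reactant has N9-H9 at 1.05 Å in the path's first minimum. The optimised saddle point shows N9-H9 at 1.33 Å in the transition state. The forecast of 1.20 Å for N9-H9 is 0.13 Å shorter than the calculated value.

On the oxygen side, the product has an O11-H9 distance of 0.99 Å at the product end of the path. Its counterpart in the saddle point is O11-H9 at 1.17 Å in the transition state. The forecast of 1.28 Å for O11-H9 is 0.11 Å longer than the calculated value. So H9 lies closer to O11 at the saddle, and the guess that it would stay slightly closer to N9 did not hold. The potential approximates ωB97M-V/def2-TZVPD. A correction fitted to DFT on steps of this kind lowered the energy of the saddle point by three tenths of a kcal/mol.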